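`COC(=O)[C:2](C)=[N+:5]=[N-:8].c1cc([C:6]#[CH:7])ccn1`

Take the ring of five reacting atoms, C2, N5, N8, C7 and C6, and keep it in view for this whole case. The reaction as drawn is `COC(=O)[C:2](C)=[N+:5]=[N-:8].c1cc([C:6]#[CH:7])ccn1>>COC(=O)[C@:2]1(C)[N:5]=[N:8][CH:7]=[C:6]1c1ccncc1`. The step drawn here, read from left to right, is a 1,3-dipolar cycloaddition of a diazo compound to an alkyne.

Read the left side with me. C2 carries the ester group and a methyl group, and it is double-bonded to N5, which in turn is double-bonded to N8. N5 has the formal plus charge and N8 the formal minus charge. In the other molecule, C6 carries the pyridine ring and is triple-bonded to C7, and C7 carries a hydrogen.

Now read the right side. You need no computer for this part, because it all stands in the drawing. Two bonds form, C2-C6 and N8-C7, so a ring closes. C2-N5 drops to a single bond. C6-C7, triple on the left, is double on the right. C2 still carries the ester group and the methyl group, C6 still carries the pyridine ring, and C7 keeps its hydrogen. N5 and N8 now stand in the ring between C2 and C7.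

From here on, energies are given in electronic energy at B3LYP-D3(BJ)/def2-SVP in the gas phase and a barrier is counted from the complex of the two partners, unless something else is named. By bond order is meant the Wiberg bond order in the IAO basis, by charge the IAO charge.

Now follow the path from the reactant end. Where does the transition state lie? The transition state comes at 35% of the stretch of the path in which the bonds change. Look at C2-C6 and N8-C7 there: once 35% of the stretch of the path in which the bonds change lies behind, the electronic energy at B3LYP-D3(BJ)/def2-SVP in the gas phase has come to 19.9 kcal/mol above the complex of the two partners; C2-C6 measures 2.35 Å (bond order 0.25), N8-C7 measures 2.09 Å (0.37).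

How high is the barrier? The calculation gives a barrier of 19.9 kcal/mol above the complex of the two partners, in electronic energy at B3LYP-D3(BJ)/def2-SVP in the gas phase. Beside it stands a barrier of 22.5 kcal/mol above the complex of the two partners, in electronic energy at ωB97M-V/def2-TZVP//B3LYP-D3(BJ)/def2-SVP in the gas phase.

And how far have the two forming bonds come at that point? At the transition state the two forming bonds stand, on average, at 29% of their change in bond order; under 40% counts as early and over 60% as late, so it is early; the per cent of the stretch measures something else, the place on the way. At the transition state the ester group on C2 is s-trans: the carbonyl oxygen lies on the side of its bond to C2 away from the double bond C2-N5. The path runs in one stage.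

Now look again at C2-C6 and N8-C7: once 98% of the stretch of the path in which the bonds change lies behind, the electronic energy at B3LYP-D3(BJ)/def2-SVP in the gas phase has come to 29.0 kcal/mol below the complex of the two partners; C2-C6 measures 1.60 Å (bond order 0.92), N8-C7 measures 1.46 Å (1.07). From the point at 98% of that stretch the energy has 11.1 kcal/mol yet to fall to the minimum at the product end of the path. The step has a reaction energy that comes to -40.1 kcal/mol between the minima at the two ends of the path, in electronic energy at B3LYP-D3(BJ)/def2-SVP in the gas phase.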